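The ring in which the bonds change has five atoms at the saddle point, and they can be picked out of the labelled reaction `CC[CH:7]=[N+:6]=[N-:2].CCS[CH:3]=[CH2:9]>>CCS[C@H:3]1[N:2]=[N:6][C@H:7](CC)[CH2:9]1`. As drawn, from left to right, this step is a 1,3-dipolar cycloaddition of a diazo compound to an alkene.

On the left, `CC[CH:7]=[N+:6]=[N-:2]` carries an ethyl group on C7, and its chain runs from C7 through N6, with the formal positive charge, to N2, with the formal negative charge. Its partner `[CH2:9]=[CH:3]SCC` carries the ethylthio group on C3, and C9 is a methylene end. Two bonds form, C7-C9 and N2-C3. C7-N6 drops to a single bond, and so does C9-C3, while N6-N2 is drawn double on both sides. The product `CCS[C@@H:3]1[CH2:9][C@@H:7](CC)[N:6]=[N:2]1` is a neutral ring of five atoms, with the ethyl group on C7 and the ethylthio group on C3.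

The saddle point and the minima on both sides were optimised at B3LYP-D3(BJ)/def2-SVP. Every other level here is a single point on those structures. How high is the barrier to this ring closure, and how far does the number differ from level to level? What happens to the reaction energy on the same structures?

The level is B3LYP-D3(BJ)/def2-SVP in the gas phase, the energies are given in electronic energy and a barrier is counted from the separated molecules, unless something else is named. On this footing the calculation arrives at a 9.4 kcal/mol barrier at B3LYP-D3(BJ)/def2-SVP in the gas phase, in electronic energy, above the separated molecules. The first single point yields an 8.8 kcal/mol barrier at PBE0-D3(BJ)/def2-SVP//B3LYP-D3(BJ)/def2-SVP in the gas phase, in electronic energy, above the separated molecules. A second single point comes to a 10.6 kcal/mol barrier at PBE0-D3(BJ)/def2-TZVP//B3LYP-D3(BJ)/def2-SVP in the gas phase, in electronic energy, above the separated molecules. The third puts the saddle point at a 10.8 kcal/mol barrier at M06-2X/6-31G(d)//B3LYP-D3(BJ)/def2-SVP in the gas phase, in electronic energy, above the separated molecules.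

Now the product side. The optimised structures start from a -36.3 kcal/mol reaction energy at B3LYP-D3(BJ)/def2-SVP in the gas phase, in electronic energy, between the separate, relaxed molecules of the two sides. The first single point yields a -44.2 kcal/mol reaction energy at PBE0-D3(BJ)/def2-SVP//B3LYP-D3(BJ)/def2-SVP in the gas phase, in electronic energy, between the separate, relaxed molecules of the two sides. The second comes to a -41.2 kcal/mol reaction energy at PBE0-D3(BJ)/def2-TZVP//B3LYP-D3(BJ)/def2-SVP in the gas phase, in electronic energy, between the separate, relaxed molecules of the two sides. The third arrives at a -45.3 kcal/mol reaction energy at M06-2X/6-31G(d)//B3LYP-D3(BJ)/def2-SVP in the gas phase, in electronic energy, between the separate, relaxed molecules of the two sides.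

How far does each barrier lie from the one on which the structures were found? Taking the levels in the same sequence, set against B3LYP-D3(BJ)/def2-SVP, PBE0-D3(BJ)/def2-SVP//B3LYP-D3(BJ)/def2-SVP moves the barrier, counted from the separated molecules, by 0.6 kcal/mol: the two values count as about the same; both barriers are in electronic energy in the gas phase. Next in that sequence, set against B3LYP-D3(BJ)/def2-SVP, PBE0-D3(BJ)/def2-TZVP//B3LYP-D3(BJ)/def2-SVP raises the barrier, counted from the separated molecules, by 1.2 kcal/mol; both barriers are in electronic energy in the gas phase. Finally, set against B3LYP-D3(BJ)/def2-SVP, M06-2X/6-31G(d)//B3LYP-D3(BJ)/def2-SVP raises the barrier, counted from the separated molecules, by 1.4 kcal/mol; both barriers are in electronic energy in the gas phase.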